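A: Here are the structures the forecaster saw: `CC(C)(C)[C:4](=[O:9])[Si:8](C)(C)C>>CC(C)(C)[C:4][O:9][Si:8](C)(C)C`. The forecaster thought that silicon would leave C4 for O9 and that C4 would be left with two substituents and a lone pair, a carbene.

B: The step drawn here, read from left to right, is a 1,2-shift of silicon from carbon to oxygen in an acylsilane. What did the forecaster picture on the way across?

A: The forecaster pictured silicon bridging C4 and O9 in a triangular transition state. Silicon should be partly bonded to both atoms there. The forecaster reasoned that silicon would suit this migration because it would tolerate a pentacoordinate-like environment.

B: And what would the energy of such a change be?

A: The forecaster reasoned that turning a carbonyl compound into a carbene would cost a great deal of energy. It reasoned that the new silicon-oxygen bond, stronger than the one lost, would keep the barrier reachable.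

B: What would that mean for the transition state?

A: The step was expected to be clearly uphill. The forecaster concluded that the transition state would be late and would resemble the product. The forecaster expected the silicon-carbon bond to be stretched well beyond its normal length. It expected the silicon-oxygen bond to be largely formed by then.

B: And the barrier?

A: The forecaster reasoned that the barrier would reflect the uphill energy of the step plus the price of forcing silicon through a three-centre geometry.

B: Then let us go to the calculation. What are the energies counted from?

A: Barriers are counted from the reactant at its lowest located minimum; unless something else is named they are given in electronic energy, in the gas phase, at ωB97M-V/def2-TZVP//B3LYP-D3(BJ)/def2-SVP.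

B: What does the whole step cost?

A: The calculation gives a reaction energy of 23.8 kcal/mol in electronic energy between the separate, relaxed molecules of the two sides at ωB97M-V/def2-TZVP//B3LYP-D3(BJ)/def2-SVP in the gas phase.

B: How high is the saddle point?

A: It comes with a barrier of 29.2 kcal/mol in electronic energy above the reactant at its lowest located minimum at ωB97M-V/def2-TZVP//B3LYP-D3(BJ)/def2-SVP in the gas phase. The blind forecast of 30.0 kcal/mol for the barrier in electronic energy above the reactant at its lowest located minimum at ωB97M-V/def2-TZVP//B3LYP-D3(BJ)/def2-SVP in the gas phase lies 0.8 kcal/mol over the calculated value and counts as a hit.

B: Take the bond that breaks, Si8-C4.

A: The optimised structures have Si8-C4 at 1.96 Å at the reactant end of the path and Si8-C4 at 2.07 Å at the transition state. The forecast of 2.25 Å for Si8-C4 is 0.18 Å longer than the calculated value.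

B: Now the bond that forms, Si8-O9.

A: The two geometries show Si8-O9 at 1.75 Å at the product end of the path and Si8-O9 at 1.86 Å at the transition state. The forecast of 1.95 Å for Si8-O9 is 0.09 Å longer than the calculated value and counts as a hit.

B: What do bond orders and charges add?

A: The bond orders are of Wiberg's kind, in the IAO basis and the charges are IAO charges, at B3LYP-D3(BJ)/def2-SVP. On the silicon the calculation has 1.02 e on Si8 at the reactant end of the path and 1.23 e on Si8 at the transition state. The oxygen carries -0.40 e on O9 at the reactant end of the path and -0.46 e on O9 at the transition state, and the carbon carries 0.13 e on C4 at the reactant end of the path and 0.04 e on C4 at the transition state.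

B: And the bonds at the saddle point?

A: There the computed structure has a bond order of 0.43 for Si8-O9 and a bond order of 0.45 for Si8-C4. The carbon-oxygen bond stands at a bond order of 1.60 for C4-O9.

B: How far has each bond come?

A: Si8-O9 has covered 62% of the way to its product bond order. Si8-C4 has covered 48% of the way to its product bond order. The two forming and breaking bonds have made 55% of their change in bond order on average.

B: What does the path look like, and where does the saddle point stand on it?

A: The path runs in one stage. The blind forecast that the transition state would be late does not hold: this is a central transition state.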